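Look at what sits on the reacting atoms in `C/[N+:6]([CH2-:4])=[CH:1]\C#N.NC(=O)[CH:5]=[CH2:2]>>C[N:6]1[CH2:4][CH2:2][C@@H:5](C(N)=O)[C@H:1]1C#N`. What do you see on the first molecule? N6 bears a methyl group and a formal positive charge. It is joined by a single bond to C4, a methylene end with a formal negative charge, and by a double bond to C1, which carries one hydrogen and the cyano group. So this molecule is an azomethine ylide, with C4 and C1 as its two carbon ends.

And the second molecule? It is acrylamide: C5 carries the carboxamide group and is double-bonded to C2, an unsubstituted methylene end.

Which atoms meet? The drawn product tells you. Its ring runs N6, C4, C2, C5, C1 and back to N6, five atoms in all, so C4 has bonded to C2 and C1 to C5. Two bonds form, then: C1-C5 and C4-C2. C5-C2 drops to a single bond in the same step.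

Now follow the atoms one by one. N6 ends up neutral, with three single bonds: to the methyl carbon, to C4 and to C1. C4 ends up as a neutral ring carbon. The cyano group stands on C1 and the carboxamide group on C5, so the two substituted carbons are neighbours in the ring. Both are stereocentres in the product as drawn. The cyano triple bond and the carbonyl group look the same on both sides of the arrow.

What lies between the two sides? One saddle point, and in the calculation it has the endo shape, with the amide carbonyl group s-cis to the C5-C2 double bond. How high does it stand above the complex of the two partners?

Energies are electronic, at B3LYP-D3(BJ)/def2-SVP; the barrier is counted from the complex of the two partners; each number in a solvent rests on single points at the gas-phase geometries and is set against the gas phase; 0.5 kcal/mol or less counts as about the same. The calculation gives this step a barrier of 3.0 kcal/mol in the gas phase. In the drawn product, C4 and C2 each bear two hydrogens. With the conductor-like model, acetonitrile lowers the barrier by 0.3 kcal/mol; toluene lowers it by 0.1 kcal/mol: both count as about the same as in the gas phase. With SMD, acetonitrile lowers the barrier by 0.1 kcal/mol; toluene raises it by 0.1 kcal/mol: both count as about the same as in the gas phase. For each solvent the two continuum models, the conductor-like one and SMD, give barriers within 0.5 kcal/mol of each other. By charge is meant the IAO charge. The labelled atoms as drawn are the ring atoms of the product, N6, C4, C2, C5 and C1; at them C1-C5 and C4-C2 form, and C5-C2 drops to a single bond. Signs aside, the labelled atoms bear 0.12 e less charge at the transition state than at the reactant end of the path. In every 100 steps computed alike whose labelled atoms bear over 0.10 e less charge, signs aside, at the transition state, acetonitrile in the conductor-like model lowers the barrier in 31, raises it in 33 and leaves it about the same in 36: this step belongs to the 36 with about the same barrier; in SMD acetonitrile leaves this step's barrier about the same.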